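How high is the barrier when a hydrogen on rhodium walks onto a bound alkene? We put the step on the board: `[RhH2+:4]<-1<-2(<-[CH:1](CN(n3cccc3)c3ccncc3)=[CH2:6]1)(<-[OH]C)<-[P:3](c1c([P:2]2(C)C)cccc1)(C)C>>[RhH+:4]<-1([C@@H:1]([CH3:6])CN(n2cccc2)c2ccncc2)(<-[OH]C)<-[P:2](C)(c2c([P:3]1(C)C)cccc2)C`. Both geometries and energies were obtained with a neural network potential, OrbMol v2. We read the metal first: Rh4 carries H4, a second hydrogen and the alkene C1-C6 held side-on, and P2, P3 and an oxygen fill the remaining sites. The drawing shows an insertion of an alkene into one rhodium-hydrogen bond of a cationic dihydride. In the starting complex Rh4 bears bis(dimethylphosphino)benzene and methanol. Now we follow the chain on the alkene: C1 carries a methylene group, and that group leads to a nitrogen bearing a pyridine ring and the nitrogen of a pyrrole ring. C6 is the terminal carbon, and in the final drawing it is a methyl group on C1, with C1 sitting on Rh4 as an alkyl carbon. This is a single step of the cycle, from a complex taken as formed. Which bonds change as H4 travels? C6-H4 forms, and Rh4-H4 and Rh4-C6 pass into an agostic contact. What does the final drawing hide? It is not drawn, but at the end H4 and C6 are still held by Rh4, an agostic contact. Does the alkene have to turn before H4 can go? The alkene starts lined up with the bond from Rh4 to H4, so no turn is in the barrier. How many arrangements around the metal do we have on the board? One arrangement of the ligands was computed. What charge do we carry, and does anything sit beside it? The whole bears a single positive charge in all, and the counterion was left out. Now we let the three points give us the shape. Rh4-H4 is 1.58 Å at the start, 1.62 Å in the transition state and 1.84 Å at the end, and Rh4-C6 comes to 2.24 Å at the transition state, against 2.26 Å at the start and 2.31 Å at the end. At the end C6-H4 is 1.19 Å, and no length is given for C6-H4 in the transition structure, where the method is less certain. C1-C6 is 1.37 Å at the start, 1.42 Å in the transition state and 1.50 Å at the end. The angle Rh4-H4-C6 passes from 71° at the start to about 90° in the transition structure and to 97° at the end. We turn to the atoms that stay on the metal. At the transition state Rh4-C1 is 2.15 Å, at the end 2.06 Å, and Rh4-P2 runs from 2.36 Å through 2.32 Å in the transition state to 2.23 Å. Rh4-P3 stands at 2.30 Å in the transition state, against 2.26 Å at the start and 2.35 Å at the end. Now we come back to our opening question. OrbMol v2 was fitted to ωB97M-V/def2-TZVPD, and a small network trained at this level on similar steps corrected its electronic energies. Zero-point energy is left out of the electronic energies, while a hydrogen moves in this step. Values are gas-phase electronic energy, counted from the starting minimum. The path climbs to a saddle point 3.5 kcal/mol above the start. The path began from a single starting conformer. Counted from the start, the final form is 2.1 kcal/mol lower, and we finish the board with an activation barrier of 5.6 kcal/mol for the way back.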